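Begin at the reactant end of the path, before any bond has started to change. You have two molecules on the left of this arrow and one on the right: `COC[C:2](=[O:7])[CH:5]=[C:8]=[O:4].C1C[C:1](=[O:10])C1>>COC[C:2]1=[CH:5][C:8](=[O:4])[O:10][C:1]2(CCC2)[O:7]1`. As drawn, from left to right, this step is a [4+2] cycloaddition of an alpha-oxoketene with a carbonyl compound to a 1,3-dioxin-4-one.

What are you looking at on the left? One molecule is the alpha-oxoketene. Read it from its methoxy end: a methoxy group, a methylene, then the ketone carbon C2 with its oxygen O7, then C5, which carries one hydrogen, then the ketene carbon C8 with its oxygen O4. C2 therefore bears O7 and the methoxymethyl group, and C5 stands between C2 and C8. The other molecule is cyclobutanone, a four-membered ring of carbons, with C1 as its carbonyl carbon and O10 as its oxygen. Besides O10, C1 bears the two ring methylene groups and nothing else.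

Which bonds change? Two bonds form, both between the partners. O7-C1 is a new bond: the ketone oxygen of the alpha-oxoketene goes to the carbonyl carbon of the cyclobutanone. C8-O10 is the other new bond: the carbonyl oxygen of the cyclobutanone goes to the ketene carbon. No bond breaks outright.

And the double bonds drawn on the left? O7-C2 drops to a single bond. C1-O10 drops to a single bond. C5-C8 drops to a single bond as well. C2-C5 rises to a double bond, and it is the one carbon-carbon double bond you find in the new ring.

What do you have on the right, then? One molecule, with a six-membered ring running C2, C5, C8, O10, C1, O7 and back to C2. C2 still bears the methoxymethyl group, and C5 still bears its hydrogen. O4 stands outside the ring as the carbonyl oxygen on C8. C1 now carries both O7 and O10 and remains part of the four-membered ring, so it is a spiro carbon, shared by the two rings.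

Now follow the path from the reactant end: where on it does the saddle point lie, and where does that put this step among the others of its class?

At B3LYP-D3(BJ)/def2-SVP in the gas phase: electronic energies, counted from the complex of the two partners; a bond's progress is the share made of its change in Wiberg bond order between the path's two ends. The barrier comes to 7.8 kcal/mol, the reaction energy to -17.9 kcal/mol. The saddle point has O7-C1 at 2.19 Å (bond order 0.17) and C8-O10 at 1.90 Å (bond order 0.33). At the saddle point the two forming bonds have come 26% of their way on the mean; its class, 136 steps computed alike, has a median of 24%, with eight of ten from 19% to 32%: this step lies inside that span. These steps split at their median reaction energy, -22.6 kcal/mol: the more downhill half has its saddle points at a median of 22%, the other half at 27%: in this class the bonds have come less far at the saddle points of the more downhill steps; this step is of the less downhill half. Three classes computed alike, in the order of their median reaction energies, each with that median and with the median of how far the bonds have come at its saddle points: a 1,3-dipolar cycloaddition of a nitrile ylide to an alkyne, 69 steps: -89.7 kcal/mol, 17%; this step's class, 136 steps: -22.6 kcal/mol, 24%; a [2+2] cycloreversion of a cyclobutanone to a ketene and an alkene, 35 steps: +22.7 kcal/mol, 52%. In this step's class the bonds have come within 8 points of the class's median in eight of ten or more of the steps: so much to allow for on a next step of the class; less far the more downhill that next step is.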